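Exam question: for the step `CC[C:5](C)=[C:4]=O.CC[C:2](C)=[C:7]=O>>CC[C@@:5]1(C)[C:4](=O)[C@@:2](C)(CC)[C:7]1=O`, how high is the barrier, how long are the two new bonds at the saddle point, and where along the path does the transition state stand?

The forecaster thought that each new bond would join an electrophilic carbonyl carbon to the nucleophilic terminal carbon of the other molecule. The step drawn here, read from left to right, is a [2+2] cycloaddition of two ketenes to a cyclobutane-1,3-dione. Partner A is `CCC(C)=C=O`, which bears C4 and C5, and partner B is `CCC(C)=C=O`, which bears C2 and C7. Read from the drawing, C5 and C2 each carry a methyl group and an ethyl group, while C4 and C7 each carry a doubly bonded oxygen. C5-C7 and C4-C2 are the two bonds that form, and C5-C4 and C2-C7 drop to single bonds. The drawn product holds a four-membered ring with its two carbonyl groups opposite each other, and each of its two alkyl-bearing carbons is quaternary.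

The forecaster expected an uneven approach of the two partners. The forecaster reasoned that the orthogonal pi systems of a ketene would favour a crossed, slipped geometry. One carbonyl carbon should lean onto the terminal carbon of the other partner and start its bond there. The forecaster pictured an enolate-like oxygen on one side and an acylium-like carbon on the other, with the second bond closing only as the ring pinches shut. In the forecaster's view C4-C2 would be the short contact and C5-C7 the markedly longer one.

For the height of the climb, the forecaster reasoned that the ethyl and methyl groups on C5 and C2 would stabilise partly cationic character at those carbons (a mistaken premise, since in a ketene that character lies on the carbonyl carbon and the terminal carbon is electron-rich) and would make the ketene carbon-carbon bond more nucleophilic, which would ease the climb. The forecaster reasoned as well that building two quaternary centres into a small ring would cost energy. From these two effects the forecaster inferred its figure for the barrier. Because one bond should be advanced and the other only partly formed, the forecaster concluded that the transition state would be central overall.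

Now the calculation. The geometry search ends on a structure with a single imaginary frequency of 136i cm-1. C4-C2 makes up 70% of the stretching of the two forming bonds in the imaginary mode. The two forming bonds come next, and the optimised structure has C5-C7 measuring 1.68 Å at the transition state. The forecast of 2.55 Å for C5-C7 was 0.87 Å too long. At the other forming bond the calculation has C4-C2 measuring 2.70 Å. The forecast of 2.05 Å for C4-C2 was 0.65 Å too short. For comparison, the computed path ends with C5-C7 measuring 1.55 Å at the product end of the path and C4-C2 measuring 1.55 Å.

The energy of the step is the next question. Unless something else is named, an energy here is an electronic energy at M06-2X/def2-TZVP on geometries from B3LYP-D3(BJ)/def2-SVP in the gas phase, and a barrier is counted from the complex of the two partners. On the geometries optimised at B3LYP-D3(BJ)/def2-SVP, the saddle point's and those of the minima on both sides, the barrier in electronic energy above the complex of the two partners in the gas phase comes to 20.8 kcal/mol at B3LYP-D3(BJ)/def2-SVP, 23.8 kcal/mol at B3LYP/6-31G(d), 20.6 kcal/mol at B3LYP-D3(BJ)/6-31G(d), 17.0 kcal/mol at PBE0-D3(BJ)/def2-SVP and 23.1 kcal/mol at M06-2X/def2-TZVP. The blind forecast of 27.0 kcal/mol for the barrier in electronic energy above the complex of the two partners at M06-2X/def2-TZVP//B3LYP-D3(BJ)/def2-SVP in the gas phase was 3.9 kcal/mol too high. For the whole step the calculation has a reaction energy of -25.9 kcal/mol in electronic energy between the minima at the two ends of the path at M06-2X/def2-TZVP//B3LYP-D3(BJ)/def2-SVP in the gas phase.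

Bond orders and charges come last. The bond orders are of Wiberg's kind, in the IAO basis and the charges are IAO charges, at B3LYP-D3(BJ)/def2-SVP. Charge moves across the pair: partner A has given up 0.43 e of charge at the transition state, and partner B has taken up 0.43 e of charge at the transition state. The forming bonds have a C5-C7 bond order of 0.70 at the transition state and a C4-C2 bond order of 0.12. The two double bonds of the ketene units have a C5-C4 bond order of 1.19 and a C2-C7 bond order of 1.46. C5-C7 stands at 76% of its change in bond order, and C4-C2 stands at 13% of its change in bond order. The two forming bonds have made 44% of their change in bond order on average, alongside a synchronicity of 0.29 at the transition state. The blind forecast that the transition state would be central holds: the transition state is central.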